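How does this reaction run, bond by bond: `[C-:1]#[O+:2].[H]/N=[CH:9]\[OH:6]>>[H]/N=[CH:9]\[C:1](=[O:2])[OH:6]`?

Let us begin at the reactant end and read the two partners as drawn. Carbon monoxide, `[C-:1]#[O+:2]`, has C1 joined to O2 by a triple bond, with the formal negative charge on C1 and the formal positive charge on O2. The other molecule, `[H]/N=[CH:9]\[OH:6]`, has one carbon, C9. That carbon is bonded to O6, which bears a hydrogen, and by a double bond to a nitrogen that bears a hydrogen too.

Now read the right-hand side, `[H]/N=[CH:9]\[C:1](=[O:2])[OH:6]`. C1 stands between C9 and O6, O2 remains on C1, and O6 is no longer bonded to C9. So two bonds form, C1-C9 and C1-O6, and one breaks, C9-O6. C1-O2 is drawn as a triple bond on the left and as a double bond on the right. The bonds that form and break all run among the same atoms, C1, C9 and O6, and at the transition state these three atoms form a ring, with C1-O2 outside it.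

Three things are open. How high is the barrier? Where on the path does the transition state lie? And do C1-C9 and C1-O6 change together, or one after the other?

Two conventions come first. Barriers are counted from the complex of the two partners; unless something else is named they are given in electronic energy, in the gas phase, at B3LYP-D3(BJ)/def2-SVP. Bond orders are Wiberg bond orders in the IAO basis and charges are IAO charges.

Take the three bonds at the reactant side of the stretch in which they change, and note both length and bond order for each of C1-C9, C1-O6 and C9-O6. At 3% of the stretch of the path in which the bonds change the electronic energy at B3LYP-D3(BJ)/def2-SVP in the gas phase is 12.5 kcal/mol above the complex of the two partners, with C1-C9 at 2.30 Å (bond order 0.08), C1-O6 at 2.43 Å (0.05), C9-O6 at 1.37 Å (1.04).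

Now go to the top of the climb. How high is the barrier there? The calculation finds a 61.1 kcal/mol barrier in electronic energy above the complex of the two partners at B3LYP-D3(BJ)/def2-SVP in the gas phase. Next to this comes a 66.9 kcal/mol barrier in electronic energy above the complex of the two partners at ωB97M-V/def2-TZVP//B3LYP-D3(BJ)/def2-SVP in the gas phase. And where on the path is this summit? The transition state lies at 50% of the stretch of the path in which the bonds change, and judged by how far the bond changes have come, the transition state is central.

What do the three bonds look like at that saddle point? At 50% of the stretch of the path in which the bonds change the electronic energy at B3LYP-D3(BJ)/def2-SVP in the gas phase is 61.1 kcal/mol above the complex of the two partners, with C1-C9 at 1.57 Å (bond order 0.81), C1-O6 at 1.90 Å (0.40), C9-O6 at 1.69 Å (0.51).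

The two new bonds at C1 are the next thing to compare. C1-C9 is further along than C1-O6 at the transition state. And over the whole stretch, what is their sequence? Along the path C1-O6 lags behind C1-C9. In figures, C1-C9 reaches half of its change at 32% of the stretch of the path in which the bonds change, and C1-O6 reaches half of its change at 61% of that stretch. As for the path as a whole, the path has a single stage.

The three bonds can be read again where the stretch closes. At 100% of the stretch of the path in which the bonds change the electronic energy at B3LYP-D3(BJ)/def2-SVP in the gas phase is 6.1 kcal/mol above the complex of the two partners, with C1-C9 at 1.50 Å (bond order 0.93), C1-O6 at 1.39 Å (0.99), C9-O6 at 2.16 Å (0.05). The point at 100% of that stretch is not the path's end: its energy stands 23.7 kcal/mol above the minimum at the product end of the path. The calculation gives a reaction energy of -17.6 kcal/mol in electronic energy between the minima at the two ends of the path at B3LYP-D3(BJ)/def2-SVP in the gas phase.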